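`c1ccc([C:3]#[N+:4][N-:8][C:1](c2ccoc2)=[CH2:6])cc1>>c1ccc([C:3]2=[N:4][N:8]=[C:1](c3ccoc3)[CH2:6]2)cc1`

`FC(F)[C:1](=[CH2:6])[N-:8][N+:4]#[C:3]c1ccccc1>>FC(F)[C:1]1=[N:8][N:4]=[C:3](c2ccccc2)[CH2:6]1`

One class holds both reactions shown: taken from left to right as drawn, either one is a 1,5-electrocyclisation of an N-vinyl nitrile imine.

Both reactions carry the same five labelled atoms and a phenyl group on C3. The left-hand side of each is an open chain: C3 is triply bonded to N4, N4 carries a positive formal charge, N8 carries a negative one, N8 is singly bonded to C1, and C1 is doubly bonded to the methylene end C6. The right-hand side of each is a neutral molecule with a five-membered ring made up of C3, N4, N8, C1 and C6. This ring contains the one new bond, C3-C6, which joins the carbon bearing the phenyl group to the methylene carbon, and no link between two atoms is gone. C3-N4 is triple on the left-hand side and double on the right-hand side. N8-C1 is single on the left-hand side and double on the right-hand side. C1-C6 is double on the left-hand side and single on the right-hand side. The one group changed is the substituent on C1: a furan ring in the 3-furyl member, a difluoromethyl group in the difluoromethyl member. On both sides of each reaction, this group sits directly on C1, an atom whose bonds change. C1 is next to C6, one end of the new bond C3-C6.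

Which member has the lower, that is the more negative, reaction energy is said only for differences above 1.0 kcal/mol; the structures of reactants and products were optimised once, at B3LYP-D3(BJ)/def2-SVP, and both levels use them; neither the kind of energy nor the medium changes: each number is an electronic reaction energy in the gas phase; either member's reaction energy is a difference between the reactant and the product, each at its lowest located minimum: right-hand side less left-hand side.

The reaction energies at B3LYP/def2-SVP are -39.4 kcal/mol (the 3-furyl member) and -37.3 kcal/mol (the difluoromethyl member); the two differ by 2.1 kcal/mol, with the 3-furyl member the lower.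

The 3-furyl member has a reaction energy of -41.3 kcal/mol at B3LYP-D3(BJ)/def2-SVP, the difluoromethyl member one of -38.7 kcal/mol; the difference comes to 2.6 kcal/mol, and the lower value belongs to the 3-furyl member.

The difference, the difluoromethyl member's reaction energy less the 3-furyl member's, is what a formal exchange would cost or give: the difluoromethyl member's reaction forwards together with the 3-furyl member's backwards.

Between B3LYP/def2-SVP and B3LYP-D3(BJ)/def2-SVP the shifts in reaction energy are -1.9 kcal/mol for the 3-furyl member, -1.4 kcal/mol for the difluoromethyl member; the difference was +2.1 kcal/mol and becomes +2.6 kcal/mol: a change of 0.5 kcal/mol.

The count for this class covers 86 pairs built from 59 reactions: by size, reaction energies shift by 1.9 kcal/mol in the median and differences change by 0.4 kcal/mol; eight in ten differences change by no more than 0.6 kcal/mol; for the 49 pairs that can be ranked at B3LYP/def2-SVP, the ranking at B3LYP-D3(BJ)/def2-SVP is the same in 44, reversed in 1 and too close to call in 4; that count includes this pair.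

In the case of one more pair from this class, no correction is applied: the difference at B3LYP/def2-SVP is taken over at B3LYP-D3(BJ)/def2-SVP, and eight times out of ten that misses by 0.6 kcal/mol or less; the ranking is kept in 44 of 49 ranked pairs; the 0.4 kcal/mol of a difference compares with 1.9 kcal/mol for a reaction energy on its own: at least double; the accuracy of either level is not what these counts test.

Carried over unchanged, this pair's difference would be off by 0.5 kcal/mol, within the 0.6 kcal/mol allowed; the ranking is the same both times: the 3-furyl member lies lower at B3LYP/def2-SVP and at B3LYP-D3(BJ)/def2-SVP.

How often such an estimate holds was counted on some computed cases of the class; for further cases it may hold less often.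

B3LYP-D3(BJ)/def2-SVP puts the reaction energies too high: on the same geometries ωB97M-V/def2-TZVP gives -52.0 kcal/mol for the 3-furyl member and -50.5 kcal/mol for the difluoromethyl member.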